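`C/[N:1]=[N:6]/[N:2](C)[C:5](=O)O`

The bond to be made is C5-N6 and the bond to be broken is N2-C5 in the rearrangement `C/[N:1]=[N:6]/[N:2](C)[C:5](=O)O>>C/[N:1]=[N+:6](\[C:5](=O)O)[N-:2]C`. The class of this step gathers steps that start from one molecule, drawn from two public data sets and recomputed at one level, in each of which, as here, a carbon-nitrogen bond forms and a carbon-nitrogen bond breaks. Membership goes by the changing bonds and by which of them share an atom, not by what else the molecule bears; the largest member has 9 non-hydrogen atoms. The reactant is an open chain of three nitrogen atoms, N1, N6 and N2, with N6 at its centre. N1 bears a methyl group and is joined to N6 by a double bond. N6 has no substituent beyond its two nitrogen neighbours and is joined to N2 by a single bond. N2, at the other end of the chain, has three neighbours: N6, a methyl group and C5. C5 is the carbon of a carboxylic acid group, holding a carbonyl oxygen and a hydroxyl group, and N2 is its one nitrogen neighbour. No atom of the reactant bears a formal charge. C5 is the atom shared by the two changing carbon-nitrogen bonds, and N2 and N6, the two nitrogen atoms at those bonds, are neighbours in the chain. In the product the new bond joins C5, with its carbonyl oxygen and hydroxyl group, to N6. N6 now has three neighbours, N1, N2 and C5, and bears a formal positive charge. N2 now has two neighbours, N6 and its methyl group, and bears a formal negative charge. The two barriers told here count from the minimum at the reactant end of the path; in this class one molecule passes through the saddle point; all at B3LYP-D3(BJ)/def2-SVP, geometries and harmonic frequencies too, as an ideal gas at 298.15 K and 1 atm. To the electronic barrier are added the changes in zero-point energy and thermal enthalpy and the entropy term, which is minus the temperature times the change in entropy. In electronic energy the barrier is 61.3 kcal/mol, in free energy 59.1 kcal/mol: this step's correction comes to -2.2 kcal/mol. Over 49 counted steps of the class: a median correction of -1.8 kcal/mol, -3.2 kcal/mol to -1.0 kcal/mol for four in five; this step's correction lies inside that range. A margin of 1.4 kcal/mol around the electronic barrier less 1.8 kcal/mol took in at least four in five of these steps: keep it for a further step. Here: 59.5 kcal/mol with the median correction, 59.1 kcal/mol by the calculation: 0.4 kcal/mol apart, inside the margin.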